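The hydrogen member: `[CH2:8]=[N+:3]=[N-:2].FC(F)[C:5]#[CH:9]>>FC(F)[C:5]1=[CH:9][CH2:8][N:3]=[N:2]1`. The dimethylcarbamoyl member: `CN(C)C(=O)[CH:8]=[N+:3]=[N-:2].FC(F)[C:5]#[CH:9]>>CN(C)C(=O)[C@H:8]1[N:3]=[N:2][C:5](C(F)F)=[CH:9]1`.

Each of the two reactions drawn here, read from left to right, is a 1,3-dipolar cycloaddition of a diazo compound to an alkyne.

Both members share one alkyne, with a triple bond C9-C5; C9 carries a hydrogen and C5 carries a difluoromethyl group. Both also share the diazo chain of C8, N3 and N2, drawn with a formal positive charge on N3 and a formal negative charge on N2. In each reaction two bonds form: C8-C9 joins the carbon end of the chain to the hydrogen-bearing alkyne carbon, and N2-C5 joins the nitrogen end to the carbon bearing the difluoromethyl group. C8-N3 drops to a single bond, and C9-C5 is a double bond in the product. The one changed group stands on C8. In the hydrogen member, the diazo compound is diazomethane, and C8 carries two hydrogens. In the dimethylcarbamoyl member, the carbonyl carbon of a dimethylcarbamoyl group replaces one of these hydrogens. That group is thus attached directly to an atom that gains a bond. Each product is a five-membered ring of C5, C9, C8, N3 and N2. C8 is a methylene group in the hydrogen member and a stereocentre, drawn as one configuration, in the dimethylcarbamoyl member.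

The barriers are told in electronic energy, all of them at B3LYP-D3(BJ)/def2-SVP; one set of geometries, from the gas phase, serves both media; at 1.0 kcal/mol or less a gap counts as too close to call; a barrier means, for both members, the height above the separated molecules. In the gas phase one finds a barrier of 9.6 kcal/mol for the hydrogen member and of 11.9 kcal/mol for the dimethylcarbamoyl member: the two lie 2.3 kcal/mol apart, and the hydrogen member has the lower barrier. For the hydrogen member the barrier in a conductor-like polarizable continuum model of acetonitrile is 9.6 kcal/mol, for the dimethylcarbamoyl member it is 14.5 kcal/mol: the hydrogen member has the lower one, by 4.9 kcal/mol. Between the gas phase and the conductor-like model of acetonitrile the two barriers move by 0.0 kcal/mol (the hydrogen member) and +2.6 kcal/mol (the dimethylcarbamoyl member); the gap between the two, counted as the dimethylcarbamoyl member's barrier less the hydrogen member's, changes from +2.3 kcal/mol to +4.9 kcal/mol, by 2.6 kcal/mol. Among 326 counted pairs that 312 reactions of the class form, 1.5 kcal/mol is the median size of a barrier's move and 0.6 kcal/mol that of a gap's; eight of ten gaps move by 1.4 kcal/mol or less; of the 225 pairs whose gap is called in the gas phase, the order is kept in the conductor-like model of acetonitrile by 203, turned round by 1 and too close to call for 21; the count holds this pair too. Turning to a further pair of the class, the estimate of the gap in the conductor-like model of acetonitrile is the gap in the gas phase, to within 1.4 kcal/mol in eight cases of ten; a barrier by itself moves by 1.5 kcal/mol in the median, at least twice as far as a gap (0.6 kcal/mol); how true the continuum model is lies outside these numbers. Here the gap moves by 2.6 kcal/mol and so lies beyond the 1.4 kcal/mol that eight of ten keep; and the order stands: the lower barrier is the hydrogen member's in the gas phase and in the conductor-like model of acetonitrile.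

How often such an estimate holds was counted on some computed cases of the class; for further cases it may hold less often.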